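`Cl[C:7]([CH:9]=[CH2:2])=[CH2:1].C/[CH:3]=[CH:6]/C#N`

Before any number is quoted, what has to happen? Two bonds have to be made: C2-C6 forms and C1-C3 forms. These join the two ends of the diene `[CH2:2]=[CH:9][C:7](=[CH2:1])Cl` to the two alkene carbons of `C/[CH:3]=[CH:6]/C#N`. Within the diene, C2-C9 drops to a single bond and C7-C1 drops to a single bond, while C9-C7 rises to a double bond. In the nitrile partner, C6-C3 drops to a single bond. No bond is broken outright. The product `C[C@H:3]1[CH2:1][C:7](Cl)=[CH:9][CH2:2][C@@H:6]1C#N` is a six-membered ring with the chlorine on C7, the methyl group on C3 and the cyano group on C6. The reacting atoms form a ring of six atoms at the transition state, and its shape is exo.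

How high is the barrier? A sceptic asks back: in which kind of energy, from which zero, by which method? A convention must be fixed: what follows is electronic energy at ωB97M-V/def2-TZVP on geometries from B3LYP-D3(BJ)/def2-SVP in the gas phase wherever nothing else is named, with each barrier counted from the separated molecules. Under that convention the calculation gives a barrier of 20.2 kcal/mol in electronic energy above the separated molecules at ωB97M-V/def2-TZVP//B3LYP-D3(BJ)/def2-SVP in the gas phase.

From where else can the climb be counted? With the other starting point, the computed value is a barrier of 23.3 kcal/mol in electronic energy above the complex of the two partners at ωB97M-V/def2-TZVP//B3LYP-D3(BJ)/def2-SVP in the gas phase.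

How far apart do the two zeros lie at the level of the geometries themselves? There, counted from the complex of the two partners the barrier in electronic energy at B3LYP-D3(BJ)/def2-SVP in the gas phase is 4.5 kcal/mol higher than counted from the separated molecules. One caution: in a basis of this size each partner borrows the other's basis functions once the two are close, which lowers the complex and the transition state by a few kcal/mol against the separated molecules (basis-set superposition).

What does the choice of method do while every geometry stays as it is? Side by side, with the saddle point and the minima on both sides kept as optimised at B3LYP-D3(BJ)/def2-SVP, the barrier in electronic energy above the separated molecules in the gas phase comes to 13.9 kcal/mol at B3LYP-D3(BJ)/def2-SVP, 17.2 kcal/mol at B3LYP-D3(BJ)/def2-TZVP, 17.9 kcal/mol at ωB97X-D/def2-SVP, 20.8 kcal/mol at ωB97X-D/def2-TZVP and 20.2 kcal/mol at ωB97M-V/def2-TZVP. What does each change amount to against the geometry's own level? With the functional kept, going from B3LYP-D3(BJ)/def2-SVP to B3LYP-D3(BJ)/def2-TZVP//B3LYP-D3(BJ)/def2-SVP, in electronic energy in the gas phase, raises the barrier, counted from the separated molecules, by 3.3 kcal/mol. With the basis kept, going from B3LYP-D3(BJ)/def2-SVP to ωB97X-D/def2-SVP//B3LYP-D3(BJ)/def2-SVP, in electronic energy in the gas phase, raises the barrier, counted from the separated molecules, by 4.0 kcal/mol. With both exchanged, going from B3LYP-D3(BJ)/def2-SVP to ωB97X-D/def2-TZVP//B3LYP-D3(BJ)/def2-SVP, in electronic energy in the gas phase, raises the barrier, counted from the separated molecules, by 7.0 kcal/mol.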